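Notes for later. Start with the groups in `C[C:3](=[CH2:5])[O:8][CH2:6][C:9]#[C:2]C1CCCC1>>C[C:3]([CH2:5][C:2](C1CCCC1)=[C:9]=[CH2:6])=[O:8]`. C2, the alkyne carbon away from the oxygen, carries the cyclopentyl ring, and its neighbour C9 is bonded to the methylene C6. C6 is attached to O8, and O8 is bonded to C3, which also bears a methyl group and the terminal methylene C5.

C5-C2 forms and O8-C6 breaks. C3-O8 rises to a double bond, C6-C9 rises to a double bond, C5-C3 drops to a single bond and C9-C2 drops to a double bond. At the transition state the reacting atoms form a ring of six atoms. The step drawn here, read from left to right, is a propargyl Claisen-type [3,3]-sigmatropic rearrangement to an allene.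

The forecaster reasoned that the barrier would come mainly from partly breaking O8-C6 and bending the alkyne toward the allene. The forecaster thought that bending a triple bond would cost more than twisting a double bond. The forecaster thought the methyl group on C3 would add driving force because the new carbonyl would be a ketone. The forecaster reasoned that a carbonyl pi bond would strongly repay the lost carbon-oxygen sigma bond and enol double bond, but that the allene would give some of that back. The forecaster concluded that the step would run clearly downhill.

What follows is electronic energy at ωB97M-V/def2-TZVP on geometries from B3LYP-D3(BJ)/def2-SVP in the gas phase, with each barrier counted from the minimum at the reactant end of the path, wherever nothing else is named.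

The climb from the reactant comes out as a barrier of 29.2 kcal/mol above the minimum at the reactant end of the path, in electronic energy at ωB97M-V/def2-TZVP//B3LYP-D3(BJ)/def2-SVP in the gas phase. On this climb, the blind forecast of 31.0 kcal/mol for the barrier in electronic energy above the minimum at the reactant end of the path at ωB97M-V/def2-TZVP//B3LYP-D3(BJ)/def2-SVP in the gas phase was 1.8 kcal/mol too high, which counts as a hit.

Now the same saddle point in other kinds of energy. Zero-point energy comes next, with a barrier of 27.4 kcal/mol above the minimum at the reactant end of the path, in electronic energy with zero-point energy at ωB97M-V/def2-TZVP//B3LYP-D3(BJ)/def2-SVP in the gas phase. Enthalpy gives a barrier of 27.2 kcal/mol above the minimum at the reactant end of the path, in enthalpy at ωB97M-V/def2-TZVP//B3LYP-D3(BJ)/def2-SVP in the gas phase. Free energy brings a barrier of 28.2 kcal/mol above the minimum at the reactant end of the path, in free energy (harmonic, 1 atm) at ωB97M-V/def2-TZVP//B3LYP-D3(BJ)/def2-SVP in the gas phase. The standard state of a free energy for a dissolved species is the reference concentration or pressure at which that species' free energy is quoted. With both the low modes and that reference changed, the entry is a barrier of 27.7 kcal/mol above the minimum at the reactant end of the path, in free energy (low modes after Grimme, 1 M) at ωB97M-V/def2-TZVP//B3LYP-D3(BJ)/def2-SVP in the gas phase.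

Next, the functional and basis set, with the structures left alone. Keeping the structures of the saddle point and of the minima on both sides as B3LYP-D3(BJ)/def2-SVP gave them, the barrier in electronic energy above the minimum at the reactant end of the path in the gas phase is 25.1 kcal/mol at B3LYP-D3(BJ)/def2-SVP, 25.4 kcal/mol at B3LYP/6-31G(d), 23.3 kcal/mol at B3LYP-D3(BJ)/6-31G(d), 29.5 kcal/mol at M06-2X/6-31G(d) and 29.2 kcal/mol at ωB97M-V/def2-TZVP. In electronic energy in the gas phase, the change from B3LYP-D3(BJ)/def2-SVP to M06-2X/6-31G(d)//B3LYP-D3(BJ)/def2-SVP raises the barrier, counted from the minimum at the reactant end of the path, by 4.4 kcal/mol.

Continuum models of two solvents come last. For one solvent, at B3LYP-D3(BJ)/def2-SVP, in electronic energy, the SMD (solvation model based on density) continuum model of acetonitrile in place of the gas phase moves the barrier, counted from the minimum at the reactant end of the path, by 0.2 kcal/mol: the two values count as about the same. For the other, at B3LYP-D3(BJ)/def2-SVP, in electronic energy, the SMD (solvation model based on density) continuum model of toluene in place of the gas phase moves the barrier, counted from the minimum at the reactant end of the path, by 0.1 kcal/mol: the two values count as about the same.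

Last question: where does the step lead? The step reaches a reaction energy of -23.3 kcal/mol between the minima at the two ends of the path, in electronic energy at ωB97M-V/def2-TZVP//B3LYP-D3(BJ)/def2-SVP in the gas phase. The blind forecast of -15.0 kcal/mol for the reaction energy in electronic energy between the minima at the two ends of the path at ωB97M-V/def2-TZVP//B3LYP-D3(BJ)/def2-SVP in the gas phase was 8.3 kcal/mol too high.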